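Start with the bonds in this reaction: `COC[C@@H:3]1[C:4](=O)[CH:9]=[C:5]1OC>>COC/[CH:3]=[C:5](/OC)[CH:9]=[C:4]=O`. What has to change? C4-C3 breaks. C4-C9 rises to a double bond, C5-C3 rises to a double bond, and C9-C5 drops to a single bond. What do you see on the left? C3, C4, C9 and C5 make a four-membered ring, with the methoxymethyl group on C3, the carbonyl oxygen on C4 and the methoxy group on C5. And on the right? An open chain, in which C4 carries double bonds to C9 and to its oxygen. As drawn, from left to right, this step is an electrocyclic ring opening of a cyclobutenone to a vinylketene.

The saddle point and the minima on both sides were optimised at B3LYP-D3(BJ)/def2-SVP, and that is the geometry's own level. Every other level you meet today is a single point on those same geometries. Two questions are open. How high is the barrier for this step? And how far does that number differ from level to level? One convention comes in here: barriers are counted from the reactant at its lowest located minimum; unless something else is named they are given in electronic energy, in the gas phase, at B3LYP-D3(BJ)/def2-SVP.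

What happens when you leave the geometry's own level? Begin by keeping the basis set and changing the name of the functional: in electronic energy in the gas phase, the change from B3LYP-D3(BJ)/def2-SVP to B3LYP/def2-SVP//B3LYP-D3(BJ)/def2-SVP raises the barrier, counted from the reactant at its lowest located minimum, by 1.1 kcal/mol. Now take a change of basis set alone: in electronic energy in the gas phase, the change from B3LYP-D3(BJ)/def2-SVP to B3LYP-D3(BJ)/6-31G(d)//B3LYP-D3(BJ)/def2-SVP moves the barrier, counted from the reactant at its lowest located minimum, by 0.5 kcal/mol, which counts as about the same. On that second basis set, change the functional: in electronic energy in the gas phase, the change from B3LYP-D3(BJ)/def2-SVP to M06-2X/6-31G(d)//B3LYP-D3(BJ)/def2-SVP raises the barrier, counted from the reactant at its lowest located minimum, by 2.6 kcal/mol. Next, you have a functional and a basis set both new to the series: in electronic energy in the gas phase, the change from B3LYP-D3(BJ)/def2-SVP to ωB97M-V/def2-TZVP//B3LYP-D3(BJ)/def2-SVP raises the barrier, counted from the reactant at its lowest located minimum, by 1.7 kcal/mol. The series closes with one more functional and one more basis set: in electronic energy in the gas phase, the change from B3LYP-D3(BJ)/def2-SVP to ωB97X-D/6-311+G(d,p)//B3LYP-D3(BJ)/def2-SVP raises the barrier, counted from the reactant at its lowest located minimum, by 3.6 kcal/mol.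

Now for the barriers themselves, in the same order of levels. On the geometries optimised at B3LYP-D3(BJ)/def2-SVP, the saddle point's and those of the minima on both sides, the barrier in electronic energy above the reactant at its lowest located minimum in the gas phase comes to 24.9 kcal/mol at B3LYP-D3(BJ)/def2-SVP, 26.0 kcal/mol at B3LYP/def2-SVP, 24.4 kcal/mol at B3LYP-D3(BJ)/6-31G(d), 27.6 kcal/mol at M06-2X/6-31G(d), 26.6 kcal/mol at ωB97M-V/def2-TZVP and 28.5 kcal/mol at ωB97X-D/6-311+G(d,p).

Where do the two sides of the step stand relative to each other? Take the reaction energies in that same order. You begin with a reaction energy of 0.5 kcal/mol in electronic energy between the separate, relaxed molecules of the two sides at B3LYP-D3(BJ)/def2-SVP in the gas phase. Next comes a reaction energy of 1.2 kcal/mol in electronic energy between the separate, relaxed molecules of the two sides at B3LYP/def2-SVP//B3LYP-D3(BJ)/def2-SVP in the gas phase. Then you have a reaction energy of 1.8 kcal/mol in electronic energy between the separate, relaxed molecules of the two sides at B3LYP-D3(BJ)/6-31G(d)//B3LYP-D3(BJ)/def2-SVP in the gas phase. After that stands a reaction energy of 2.3 kcal/mol in electronic energy between the separate, relaxed molecules of the two sides at M06-2X/6-31G(d)//B3LYP-D3(BJ)/def2-SVP in the gas phase. You then read a reaction energy of 2.5 kcal/mol in electronic energy between the separate, relaxed molecules of the two sides at ωB97M-V/def2-TZVP//B3LYP-D3(BJ)/def2-SVP in the gas phase. The series closes with a reaction energy of 4.2 kcal/mol in electronic energy between the separate, relaxed molecules of the two sides at ωB97X-D/6-311+G(d,p)//B3LYP-D3(BJ)/def2-SVP in the gas phase.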